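We write the step on the board: `CC[S@@:8]([CH2:3][CH3:1])=[N:6]C(=O)c1ccccc1F>>[CH2:1]=[CH2:3].CC[S:8][NH:6]C(=O)c1ccccc1F`.

The forecaster thought of a cyclic motion in which N6 would reach back to H1 while C3-S8 would break and C1-C3 would gain double-bond character. It reasoned that the lone pair on N6 would do the reaching. The forecaster judged H1-C1 an ordinary primary carbon-hydrogen bond that would get no help from anything at C1. The forecaster reasoned that the acyl group and the ortho fluorine would weaken N6 as a base and would push the barrier up. It expected C3-S8 to be a weak and polarizable bond to leave. The forecaster concluded that these effects would balance into one figure for the barrier. The forecaster expected a fairly synchronous path with the transition state near the middle. It reasoned that a moderately weak base would make the proton transfer lag slightly. H1-C1 should be stretched beyond its equilibrium length, and H1-N6 should still be long. The forecaster concluded that the two lengths would lie close together and that the transition state would be central.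

Now let us go back to the drawing. S8 carries two ethyl groups and a double bond to N6, and N6 carries the fluorobenzoyl group. H1 is bonded to C1, C1 to C3, and C3 to S8. The step drawn here, read from left to right, is a syn elimination of a sulfilimine over five centres, the nitrogen taking the beta hydrogen, giving an alkene and a sulfenamide. One bond forms and two break: H1-N6 forms, while H1-C1 and C3-S8 break. C1-C3 rises to a double bond, and N6-S8 drops to a single bond.

What does the saddle point look like? We begin at the carbon end of the moving hydrogen. The calculation takes us from H1-C1 at 1.10 Å at the reactant end of the path to H1-C1 at 1.30 Å at the transition state. The forecast of 1.38 Å for H1-C1 came out 0.08 Å too long, which counts as a hit.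

On the nitrogen side we write down H1-N6 at 1.02 Å at the product end of the path and H1-N6 at 1.41 Å at the transition state. The forecast of 1.33 Å for H1-N6 came out 0.08 Å too short, which counts as a hit.

The bond to sulfur goes on the board as well, with C3-S8 at 1.85 Å at the reactant end of the path and C3-S8 at 2.39 Å at the transition state.

To say how far each bond has come we need a measure, and here the bond orders are of Wiberg's kind, in the IAO basis and the charges are IAO charges, at B3LYP-D3(BJ)/def2-SVP. The saddle point carries an H1-C1 bond order of 0.52 at the transition state beside an H1-N6 bond order of 0.37. The two bonds between heavier atoms show a C3-S8 bond order of 0.45 and a C1-C3 bond order of 1.37. Let us turn these into progress. H1-C1 has covered 47% of the way to its product bond order, and H1-N6 has covered 43% of the way to its product bond order. For the bond to sulfur, C3-S8 has covered 50% of the way to its product bond order. The three forming and breaking bonds have made 47% of their change in bond order on average, and the calculation has a synchronicity of 0.96 at the transition state. The blind forecast that the transition state would be central holds: the saddle point is central. The path runs in one stage.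

We pause on the charges, atom by atom. At sulfur we note S8 with a charge of 0.85 e at the reactant end of the path and S8 with a charge of 0.52 e at the transition state. At nitrogen we note N6 with a charge of -0.68 e at the reactant end of the path and N6 with a charge of -0.55 e at the transition state. The carbon bound to sulfur has C3 with a charge of -0.35 e at the reactant end of the path and C3 with a charge of -0.23 e at the transition state. The moving hydrogen has H1 with a charge of 0.13 e at the reactant end of the path and H1 with a charge of 0.20 e at the transition state.

That leaves the question of energy: how high is the pass? What follows is electronic energy at PBE0-D3(BJ)/def2-SVP on geometries from B3LYP-D3(BJ)/def2-SVP in the gas phase, with each barrier counted from the reactant at its lowest located minimum, wherever nothing else is named. Across the whole step the calculation has a reaction energy of 3.0 kcal/mol in electronic energy between the separate, relaxed molecules of the two sides at PBE0-D3(BJ)/def2-SVP//B3LYP-D3(BJ)/def2-SVP in the gas phase. Now for the climb itself: with the saddle point and the minima on both sides kept as optimised at B3LYP-D3(BJ)/def2-SVP, the barrier in electronic energy above the reactant at its lowest located minimum in the gas phase comes to 25.3 kcal/mol at B3LYP-D3(BJ)/def2-SVP, 28.6 kcal/mol at B3LYP/6-31G(d), 32.5 kcal/mol at M06-2X/6-31G(d), 35.5 kcal/mol at ωB97M-V/def2-TZVP and 27.1 kcal/mol at PBE0-D3(BJ)/def2-SVP. The blind forecast of 29.0 kcal/mol for the barrier in electronic energy above the reactant at its lowest located minimum at PBE0-D3(BJ)/def2-SVP//B3LYP-D3(BJ)/def2-SVP in the gas phase came out 1.9 kcal/mol too high, which counts as a hit.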